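What happens, bond by bond, when this azide meets this alkyne, and how high is the climb?

Let us begin with the bonds, and the drawing tells us which ones are at stake: `CC[N:1]=[N+:7]=[N-:3].O=[N+]([O-])c1cccc([C:6]#[CH:4])c1>>CC[n:1]1[n:7][n:3][cH:4][c:6]1-c1cccc([N+](=O)[O-])c1`. Two bonds have to be made, N1-C6 and N3-C4, and no bond is drawn as breaking. N1-N7 and N7-N3 are drawn as double bonds in the azide chain on the left, C6-C4 as the triple bond of the alkyne, and on the right each of these stands in the new ring.

The step drawn here, read from left to right, is a 1,3-dipolar cycloaddition of an azide to an alkyne.

It pays to read each partner slowly. In `CC[N:1]=[N+:7]=[N-:3]`, N1 carries the ethyl group and is joined to N7, the central nitrogen with the formal positive charge, and N3 at the end of the chain has the formal negative charge. In `O=[N+]([O-])c1cccc([C:6]#[CH:4])c1`, C6 carries the benzene ring and C4 carries the one hydrogen of the alkyne, and the nitro group sits on that benzene ring, meta to the alkyne. The two ends of the azide chain are tied to the two alkyne carbons, so the product holds a five-membered ring. Going round that ring in `CC[n:1]1[n:7][n:3][cH:4][c:6]1-c1cccc([N+](=O)[O-])c1`, we meet N1, N7, N3, C4 and C6. The ethyl group on N1 and the benzene ring on C6 end up on neighbouring ring atoms, and the hydrogen stays on C4, next to N3.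

Before we walk along the path, two conventions. By bond order is meant the Wiberg bond order in the IAO basis, by charge the IAO charge. Unless something else is named, an energy here is an electronic energy at B3LYP-D3(BJ)/def2-SVP in the gas phase and a barrier is counted from the complex of the two partners.

Take N1 and C6, and N3 and C4, and read the distance within each pair. At 4% of the stretch of the path in which the bonds change, the electronic energy at B3LYP-D3(BJ)/def2-SVP in the gas phase is 12.5 kcal/mol above the complex of the two partners, with N1-C6 at 2.47 Å (bond order 0.07), N3-C4 at 2.45 Å (0.09).

Where does the transition state lie? The transition state lies at 30% of the stretch of the path in which the bonds change.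

How high does it stand? The calculation arrives at a barrier that comes to 18.8 kcal/mol in electronic energy above the complex of the two partners at B3LYP-D3(BJ)/def2-SVP in the gas phase. Beside it stands a barrier that comes to 22.6 kcal/mol in electronic energy above the complex of the two partners at ωB97M-V/def2-TZVP//B3LYP-D3(BJ)/def2-SVP in the gas phase.

How much of their change in bond order have N1-C6 and N3-C4 made at that point, taken as a pair? The two forming bonds have made 22% of their change in bond order at the transition state, on average: by that measure (under 40% early, over 60% late) it is early; where it lies on the way, in per cent of the stretch, is another measure.

The path runs in one stage.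

What has become of N1-C6 and N3-C4 on the other side of the transition state? At 75% of the stretch of the path in which the bonds change, the electronic energy at B3LYP-D3(BJ)/def2-SVP in the gas phase is 21.0 kcal/mol below the complex of the two partners, with N1-C6 at 1.76 Å (bond order 0.85), N3-C4 at 1.59 Å (1.03).

The point at 75% of that stretch is not the path's end: its energy stands 46.0 kcal/mol above the minimum at the product end of the path.

The calculation finds a -67.0 kcal/mol reaction energy in electronic energy between the minima at the two ends of the path at B3LYP-D3(BJ)/def2-SVP in the gas phase.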